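At the reactant end of the path, before any bond has started to change, two molecules are present, and the reaction as drawn is `C[C:1](=[O:8])[CH:10]=[C:7]=[O:3].CC(C)[C:5]#[CH:9]>>CC(C)[c:5]1[o:8][c:1](C)[cH:10][c:7](=[O:3])[cH:9]1`. As drawn, from left to right, this step is a [4+2] cycloaddition of an alpha-oxoketene with an alkyne to a 4H-pyran-4-one. The discussion of this case begins with what the drawn structures alone establish.

The first molecule, `C[C:1](=[O:8])[CH:10]=[C:7]=[O:3]`, is the alpha-oxoketene. Its reacting chain runs from O8 through C1 and C10 to C7. O8 is the ketone oxygen, doubly bonded to C1; C1 is joined by a single bond to C10; C10 is doubly bonded to C7; and C7 carries O3 by a second double bond. C1 also bears a methyl group. C10 bears one hydrogen, and C7 bears none.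

The second molecule, `[CH:9]#[C:5]C(C)C`, is the alkyne. Its triple bond joins C5 and C9. C9 is the terminal carbon and bears one hydrogen, whereas C5 bears an isopropyl group, attached through that group's branching carbon.

The pairing of atoms can be read from the structures. O8, at one end of the chain, is joined to C5, the carbon with the isopropyl group. C7, at the other end, is joined to C9, the carbon with the hydrogen. Two bonds form, O8-C5 and C7-C9, and each links one molecule to the other. Together these two links close a ring.

The remaining changes lie within that ring, and they are read here with the product written in localised bonds. C1-C10 rises to a double bond. O8-C1 drops to a single bond, and C10-C7 drops to a single bond. C5-C9 drops to a double bond. O3 stays on C7 as the carbonyl oxygen of the product, and the product holds every atom of both molecules.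

The product, `C[c:1]1[cH:10][c:7](=[O:3])[cH:9][c:5](C(C)C)[o:8]1`, has a six-membered ring of one oxygen and five carbons. Read around from O8, the ring has C1 with its methyl group, C10 with its hydrogen, C7 with O3, C9 with its hydrogen, and C5 with its isopropyl group, which closes back onto O8. The new bond O8-C5 therefore joins the ring oxygen to a carbon bearing the isopropyl group, and the new bond C7-C9 joins the carbonyl carbon to a carbon bearing hydrogen. The methyl group stays on C1 and the isopropyl group stays on C5.

How far a bond has come means the share that it has made of its change in Wiberg bond order between the path's two ends; energies are electronic, at B3LYP-D3(BJ)/def2-SVP, in the gas phase, counted from the complex of the two partners. This step's barrier is 17.7 kcal/mol and its reaction energy -58.6 kcal/mol. At the saddle point O8-C5 measures 2.34 Å (bond order 0.12) and C7-C9 measures 2.01 Å (bond order 0.38). At the saddle point the two forming bonds have come 23% of their way on the mean; its class, 102 steps computed alike, has a median of 24%, with eight of ten from 15% to 27%: this step lies inside that span. Up to a reaction energy of -58.8 kcal/mol, their median, these steps make up the more downhill half, with saddle points at a median of 21%; the other half at 26%: in this class the bonds have come less far at the saddle points of the more downhill steps; this step is of the less downhill half. From class to class: of the 116 classes computed alike, the third whose median reaction energies are the most downhill (-107.7 kcal/mol to -31.9 kcal/mol) has its classes' saddle points at a median of 27%, the middle third 40%, the third at the uphill end (-6.0 kcal/mol to +37.8 kcal/mol) 51%; this step's class, at -58.8 kcal/mol, is of the first third; for related steps textbooks know this direction, the more downhill the earlier the saddle point, as the Hammond postulate. In 0 of every 100 steps of this step's class the bond that stands in O8-C5's place is further along at the saddle point than the one in C7-C9's, in 81 the other way round; in 19 the two are level or no call can be made; in this step C7-C9 is the further along. On a next step of this step's class allow for 9 points to either side of the class's median: eight of ten or more of its steps lie within that; less far the more downhill that next step is.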